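The bonds to be made and broken can all be read from this reaction: `C/[N:8]=[N+:2](\C)[N-:3]C(=O)C(F)(F)F.COC(=O)C[C:9]#[CH:5]>>COC(=O)C[C:9]1=[CH:5][N:3](C(=O)C(F)(F)F)[N:2](C)[N:8]1C`.

The step drawn here, read from left to right, is a 1,3-dipolar cycloaddition of an azimine to an alkyne.

What does each molecule bring to the step? The azimine is an open chain of three nitrogen atoms: N8, N2 and N3. N8 carries a methyl group and is joined to N2 by a double bond. N2, the middle atom, carries a second methyl group and the formal positive charge. N3, at the other end of the chain, carries the formal negative charge and a trifluoroacetyl group, attached through its carbonyl carbon. The alkyne has its triple bond between C5 and C9. C5 is the terminal carbon and carries a hydrogen. C9 carries a methylene group, and this methylene links the triple bond to a methyl ester group.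

Which bonds are new? Two bonds form, N8-C9 and N3-C5. Each joins one end of the nitrogen chain to one end of the triple bond. N8, the end with the methyl group, bonds to C9, the carbon with the methylene group. N3, the end with the trifluoroacetyl group, bonds to C5, the carbon with the hydrogen.

Which bonds give something up? As drawn, no bond breaks outright. N8-N2 drops to a single bond, and C9-C5 drops from a triple to a double bond.

What is new in the product? It contains a five-membered ring of N8, N2, N3, C5 and C9, with a double bond between C5 and C9, and it carries no formal charges.

The geometries come from B3LYP-D3(BJ)/def2-SVP; the barriers, electronic energies in the gas phase, count from the separated molecules. 15.9 kcal/mol at B3LYP/def2-SVP, 3.4 kcal/mol at B3LYP-D3(BJ)/def2-SVP: this step's barrier moves by -12.5 kcal/mol between the two. The 255 steps of its class computed alike show -8.8 kcal/mol in the median for that change, eight of ten between -10.2 kcal/mol and -7.4 kcal/mol: this step lies under the lower end of that span. A next step of this class computed alike: its barrier at B3LYP/def2-SVP plus the class's median, give or take 1.4 kcal/mol, is what to expect at B3LYP-D3(BJ)/def2-SVP: it held in eight of ten or more of these steps. Tried on this step: 7.1 kcal/mol expected, 3.4 kcal/mol found at B3LYP-D3(BJ)/def2-SVP: off by 3.7 kcal/mol, outside the allowance. This step's barrier is better taken from ωB97M-V/def2-TZVP, which on the same geometries gives 11.2 kcal/mol.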